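Notes to self on this step, drawn as `CC(C)(C)[S@@:3](=[O:6])[S:4][CH:5]1CCCC1>>CC(C)(C)[S:3][OH:6].C1CC[C:5](=[S:4])C1`.

The forecaster thought of a single motion here. The forecaster pictured O6 reaching across to H5 in the same motion that would break S4-S3.

As drawn, from left to right, this step is a syn elimination of a thiosulfinate over five centres, giving a thiocarbonyl compound and a sulfenic acid.

Reading the drawing slowly helps. O6 is double-bonded to S3, and S3 also carries the tert-butyl group. S4 is singly bonded to S3 and to C5. C5 belongs to a five-membered carbon ring and bears H5. H5-O6 forms, and H5-C5 and S4-S3 break. In the drawn products S3 keeps the tert-butyl group and O6, while C5 and S4 stay joined in the ring compound. O6, S3, S4, C5 and H5 are the reacting atoms, and at the transition state they form a ring of five.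

Now the rest of the forecast. The forecaster reasoned that a sulfur-sulfur bond would be weaker and longer than a carbon-sulfur bond. The forecaster argued that this bond would give way readily. The forecaster judged the ring hydrogen to be reasonably easy to transfer. For the height of the climb it expected the cost of an unassisted hydrogen transfer through a ring of five atoms, with a sigma bond cleaved in the same motion. The forecaster expected H5-C5 to be clearly stretched at the transition state, with H5 on its way to O6. S4-S3 should lengthen clearly as well. The forecaster reasoned that neither change would be complete at that point. The forecaster concluded that the transition state would sit near the middle of the path.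

How high is the climb? One convention covers everything below: unless something else is named, an energy here is an electronic energy at ωB97M-V/def2-TZVP on geometries from B3LYP-D3(BJ)/def2-SVP in the gas phase and a barrier is counted from the minimum at the reactant end of the path.

The barrier in electronic energy above the minimum at the reactant end of the path in the gas phase, always with the saddle point and the minima on both sides as optimised at B3LYP-D3(BJ)/def2-SVP, comes to 15.8 kcal/mol at B3LYP-D3(BJ)/def2-SVP, 19.6 kcal/mol at M06-2X/6-311+G(d,p), 16.2 kcal/mol at PBE0-D3(BJ)/def2-SVP, 23.6 kcal/mol at PBE0-D3(BJ)/def2-TZVP and 26.7 kcal/mol at ωB97M-V/def2-TZVP.

The blind forecast of 26.0 kcal/mol for the barrier in electronic energy above the minimum at the reactant end of the path at ωB97M-V/def2-TZVP//B3LYP-D3(BJ)/def2-SVP in the gas phase came out 0.7 kcal/mol too low, which counts as a hit.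

For the step as a whole there is a reaction energy of 10.3 kcal/mol between the minima at the two ends of the path, in electronic energy at ωB97M-V/def2-TZVP//B3LYP-D3(BJ)/def2-SVP in the gas phase.

On to the geometry, beginning at the carbon that gives up H5. The optimised structures have H5-C5 at 1.11 Å at the reactant end of the path and H5-C5 at 1.36 Å at the transition state.

The forecast of 1.38 Å for H5-C5 came out 0.02 Å too long, which counts as a hit.

On the receiving side, O6 holds the hydrogen with H5-O6 at 1.23 Å, and the path ends with H5-O6 at 0.97 Å at the product end of the path.

What about the sulfur-sulfur link? The calculation has S4-S3 at 2.24 Å at the reactant end of the path and S4-S3 at 2.61 Å at the transition state.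

The forecast of 2.60 Å for S4-S3 came out 0.01 Å too short, which counts as a hit.

Next come the electrons. By bond order is meant the Wiberg bond order in the IAO basis, by charge the IAO charge, at B3LYP-D3(BJ)/def2-SVP.

How do the charges move from the reactant end to the transition state? S3 carries 0.90 e on S3 at the reactant end of the path and 0.62 e on S3 at the transition state. O6 carries -0.79 e on O6 at the reactant end of the path and -0.65 e on O6 at the transition state. The migrating atom carries 0.16 e on H5 at the reactant end of the path and 0.24 e on H5 at the transition state.

Bond orders are the next thing to write down. Around H5 the calculation has a bond order of 0.46 for H5-O6 and a bond order of 0.42 for H5-C5.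

The bond order of H5-C5 at the transition state, 0.42, and that of S4-S3, 0.40, are about the same.

In the drawing C5-S4 rises to a double bond and S3-O6 drops to a single bond. For these two the computed structure has a bond order of 1.35 for C5-S4 at the transition state and a bond order of 1.10 for S3-O6.

Now the hydrogen transfer along the path. At the transition state, H5-C5 and H5-O6 are about equally far along, and along the path H5-C5 and H5-O6 change together. The path runs in one stage.

How far has each bond come? H5-O6 stands at 52% of its change in bond order at the transition state, H5-C5 stands at 54% of its change in bond order, and S4-S3 stands at 49% of its change in bond order. On average the three forming and breaking bonds stand at 52% of their change in bond order, with a synchronicity of 0.97 at the transition state.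

The blind forecast that the transition state would be central holds: this is a central transition state.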